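`Fc1c(F)c(F)c([C:6]([CH:9]=[C:2]=[O:8])=[O:1])c(F)c1F.CO[C:4]#[CH:3]>>CO[c:4]1[o:1][c:6](-c2c(F)c(F)c(F)c(F)c2F)[cH:9][c:2](=[O:8])[cH:3]1`

`CC(C)C[C:6](=[O:1])[CH:9]=[C:2]=[O:8].CO[C:4]#[CH:3]>>CO[c:4]1[o:1][c:6](CC(C)C)[cH:9][c:2](=[O:8])[cH:3]1`

One class holds both reactions shown: taken from left to right as drawn, either one is a [4+2] cycloaddition of an alpha-oxoketene with an alkyne to a 4H-pyran-4-one.

One change separates the two: the group on C6, a pentafluorophenyl ring in the pentafluorophenyl member and an isobutyl chain in the isobutyl member. All the rest of this account holds for both members.

Left-hand side, two molecules. One is the alpha-oxoketene: C6 is a ketone carbon, double-bonded to O1 and joined to C9, and C9 is double-bonded to C2, which is double-bonded to O8. The other is the alkyne, C4 triple-bonded to C3, with a methoxy group on C4 and a hydrogen on C3.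

Right-hand side, one molecule: a six-membered ring running O1, C6, C9, C2, C3, C4 and back to O1, with O8 as the carbonyl oxygen on C2.

New on the right are two bonds, O1-C4 and C2-C3, and they close the ring. Reading the ring with alternating bonds, the rest is changed bond order: O1-C6 drops to a single bond, C9-C2 drops to a single bond, C6-C9 rises to a double bond, and C4-C3, triple on the left, is a double bond on the right.

The changed group sits on C6 on each side, directly on an atom whose bonds change: on the ketone carbon at the left, on the ring carbon between O1 and C9 at the right. C6 carries neither new bond: O1, next to it, is an end of O1-C4, and C9 separates it from C2, an end of C2-C3. The pentafluorophenyl ring joins C6 through a ring carbon, the isobutyl chain through its methylene.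

The four numbers rest on the structures optimised at B3LYP-D3(BJ)/def2-SVP; lower means more negative or less positive, and a lower member is named only where the two differ by more than 1.0 kcal/mol; either member's reaction energy is a difference between the separate, relaxed molecules of the two sides: right-hand side less left-hand side; what is compared throughout is the electronic reaction energy in the gas phase.

For the reaction energy at B3LYP-D3(BJ)/def2-SVP the calculation returns -75.9 kcal/mol for the pentafluorophenyl member and -75.0 kcal/mol for the isobutyl member, 0.9 kcal/mol from each other: no lower member is named.

At B3LYP-D3(BJ)/def2-TZVP the reaction energy of the pentafluorophenyl member is -68.9 kcal/mol and that of the isobutyl member -67.4 kcal/mol: the pentafluorophenyl member is lower in reaction energy by 1.5 kcal/mol.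

The difference, the isobutyl member's reaction energy less the pentafluorophenyl member's, is itself a reaction energy: that of a formal exchange, the isobutyl member's reaction run forwards and the pentafluorophenyl member's run backwards.

On going from B3LYP-D3(BJ)/def2-SVP to B3LYP-D3(BJ)/def2-TZVP the reaction energy of the pentafluorophenyl member shifts by +7.0 kcal/mol, the one of the isobutyl member by +7.6 kcal/mol; that takes the difference from +0.9 kcal/mol to +1.5 kcal/mol: a change of 0.6 kcal/mol.

Within the class (333 counted pairs from 229 reactions), this change of level shifts a reaction energy by 7.8 kcal/mol and the difference within a pair by 0.3 kcal/mol, median sizes; in eight pairs out of ten the difference changes by at most 0.7 kcal/mol; 217 pairs can be ranked at B3LYP-D3(BJ)/def2-SVP, and at B3LYP-D3(BJ)/def2-TZVP the ranking is unchanged in 210, reversed in none and lost, as too close, in 7; this pair was itself counted.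

Given a further pair from this class, the difference at B3LYP-D3(BJ)/def2-SVP is kept as the estimate at B3LYP-D3(BJ)/def2-TZVP, with 0.7 kcal/mol either way covering eight cases out of ten; the ranking is kept in 210 of 217 ranked pairs; one reaction energy alone shifts by 7.8 kcal/mol in the median, at least double the 0.3 kcal/mol of a difference; the counts compare one setting with the other and give no verdict on either level.

This pair's own difference changes by 0.6 kcal/mol between the two settings, within the rule's 0.7 kcal/mol; and a ranking is possible at B3LYP-D3(BJ)/def2-TZVP (the pentafluorophenyl member lower) but not at B3LYP-D3(BJ)/def2-SVP.

How often such an estimate holds was counted on some computed cases of the class; for further cases it may hold less often.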